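The forecaster could see two drawn structures, the list of bonds that change, and the method to be used. It saw no geometry, no energy and no bond order. The reactant is `C[N:7]([O:3]N)[CH:2](N)N` and the product is `C[NH:7][C:2](N)(N)[O:3]N`.

What do the drawings say? C2 and N7 are joined to each other on both sides of the arrow. H2 sits on C2 at the start and on N7 at the end. O3, which carries an amino group, sits on N7 at the start and on C2 at the end. C2-H2 breaks and N7-O3 breaks, while N7-H2 forms and C2-O3 forms. The reacting atoms C2, H2, N7 and O3 make a ring of four atoms at the transition state.

How did the reasoning run from there? The forecaster reasoned that two groups trading places across one bond would have to pass through a tight four-centre arrangement. It thought that this arrangement would be electronically awkward, so the barrier should be large to begin with. The forecaster argued that the two amino groups on the carbon would steady positive character there, and that the nitrogen-oxygen bond should stretch easily. Both effects were expected to take something off the barrier. The forecaster judged that the geometric constraint would decide the look of the transition state. It expected the hydrogen to stand midway between carbon and nitrogen, with equal stretched distances to both, and it expected the transition state to be central.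

Where is the hydrogen at the saddle point? On the side that it leaves, the optimised structures show a C2-H2 distance of 1.11 Å at the reactant end of the path and then a C2-H2 distance of 1.47 Å at the transition state. On this length, the forecast of 1.33 Å for C2-H2 is 0.14 Å shorter than the calculated value and counts as a hit.

The side that it approaches comes next. The saddle point has an N7-H2 distance of 1.42 Å, and the path ends with an N7-H2 distance of 1.02 Å at the product end of the path. The blind forecast of 1.33 Å for N7-H2 at the transition state is 0.09 Å shorter than the calculated value and counts as a hit.

Where is the oxygen meanwhile? The same geometry holds an N7-O3 distance of 2.08 Å and a C2-O3 distance of 2.60 Å.

How far has each bond come? A convention is needed here: by bond order is meant the Wiberg bond order in the IAO basis, by charge the IAO charge, at B3LYP-D3(BJ)/def2-SVP. For the two bonds of the oxygen, N7-O3 has covered 70% of the way to its product bond order at the transition state, and C2-O3 has covered 1% of the way to its product bond order. For the two bonds of the hydrogen, C2-H2 has covered 63% of the way to its product bond order, and N7-H2 has covered 39% of the way to its product bond order. Over the whole set, on average the four forming and breaking bonds stand at 43% of their change in bond order. As to the position of the saddle point on the path, the blind forecast that the transition state would be central holds: the transition state is central.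

How high is the climb? One more convention: energies are given in electronic energy at M06-2X/def2-TZVP//B3LYP-D3(BJ)/def2-SVP in the gas phase, unless something else is named, and a barrier is counted from the minimum at the reactant end of the path. The calculation finds a barrier in electronic energy above the minimum at the reactant end of the path at M06-2X/def2-TZVP//B3LYP-D3(BJ)/def2-SVP in the gas phase that comes to 66.6 kcal/mol. Against that number, the blind forecast of 45.0 kcal/mol for the barrier in electronic energy above the minimum at the reactant end of the path at M06-2X/def2-TZVP//B3LYP-D3(BJ)/def2-SVP in the gas phase lies 21.6 kcal/mol under the calculated value.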